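`C[N+:6]([B-:8](F)(F)[CH2:7][CH:3]=[CH2:5])=[CH2:1]`

A: Take the ring of six reacting atoms at the saddle point, C1, N6, B8, C7, C3 and C5, in `C[N+:6]([B-:8](F)(F)[CH2:7][CH:3]=[CH2:5])=[CH2:1]>>C[N:6]([B:8](F)F)[CH2:1][CH2:5][CH:3]=[CH2:7]`.

B: What changes along that ring?

A: C5-C1 forms and C7-B8 breaks. C3-C7 rises to a double bond, C5-C3 drops to a single bond, and N6-C1 drops to a single bond. In the reactant, nitrogen carries the positive formal charge and boron the negative one; the product has neither. As drawn, from left to right, this step is a transfer of the allyl group from boron to the imine carbon within the adduct of an allylborane with an imine, over a ring of six, giving an aminoborane.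

B: And the shape of the ring at the saddle point?

A: A chair.

B: Where do the geometries come from?

A: The saddle point and the minima on both sides were optimised at B3LYP-D3(BJ)/def2-SVP. Every other level is a single point on those geometries.

B: How high is the barrier at the level of the geometries, and what does each other level give?

A: The setting, unless another is named: electronic energy, B3LYP-D3(BJ)/def2-SVP, the gas phase, with a barrier measured from the reactant at its lowest located minimum. The step starts with a barrier of 5.5 kcal/mol at B3LYP-D3(BJ)/def2-SVP in the gas phase, in electronic energy, above the reactant at its lowest located minimum. The first single point gives a barrier of 6.3 kcal/mol at B3LYP/6-31G(d)//B3LYP-D3(BJ)/def2-SVP in the gas phase, in electronic energy, above the reactant at its lowest located minimum. Next comes a barrier of 6.8 kcal/mol at B3LYP-D3(BJ)/def2-TZVP//B3LYP-D3(BJ)/def2-SVP in the gas phase, in electronic energy, above the reactant at its lowest located minimum.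

B: What do the remaining levels give?

A: One gives a barrier of 7.8 kcal/mol at M06-2X/6-311+G(d,p)//B3LYP-D3(BJ)/def2-SVP in the gas phase, in electronic energy, above the reactant at its lowest located minimum. Beside it stands a barrier of 7.9 kcal/mol at M06-2X/def2-TZVP//B3LYP-D3(BJ)/def2-SVP in the gas phase, in electronic energy, above the reactant at its lowest located minimum. The final single point returns a barrier of 8.3 kcal/mol at ωB97X-D/def2-TZVP//B3LYP-D3(BJ)/def2-SVP in the gas phase, in electronic energy, above the reactant at its lowest located minimum.

B: What about the energy between the two ends of the step?

A: The level of the geometries has a reaction energy of -23.6 kcal/mol at B3LYP-D3(BJ)/def2-SVP in the gas phase, in electronic energy, between the reactant and the product, each at its lowest located minimum. The single points, in the same sequence, start with a reaction energy of -25.3 kcal/mol at B3LYP/6-31G(d)//B3LYP-D3(BJ)/def2-SVP in the gas phase, in electronic energy, between the reactant and the product, each at its lowest located minimum. Then comes a reaction energy of -23.4 kcal/mol at B3LYP-D3(BJ)/def2-TZVP//B3LYP-D3(BJ)/def2-SVP in the gas phase, in electronic energy, between the reactant and the product, each at its lowest located minimum. The calculation continues with a reaction energy of -23.7 kcal/mol at M06-2X/6-311+G(d,p)//B3LYP-D3(BJ)/def2-SVP in the gas phase, in electronic energy, between the reactant and the product, each at its lowest located minimum. Next stands a reaction energy of -24.9 kcal/mol at M06-2X/def2-TZVP//B3LYP-D3(BJ)/def2-SVP in the gas phase, in electronic energy, between the reactant and the product, each at its lowest located minimum. The final entry is a reaction energy of -26.1 kcal/mol at ωB97X-D/def2-TZVP//B3LYP-D3(BJ)/def2-SVP in the gas phase, in electronic energy, between the reactant and the product, each at its lowest located minimum.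

B: Now put each barrier next to the one from the level of the geometries. How large is each shift, and in which direction?

A: Set against B3LYP-D3(BJ)/def2-SVP, B3LYP/6-31G(d)//B3LYP-D3(BJ)/def2-SVP moves the barrier, counted from the reactant at its lowest located minimum, by 0.8 kcal/mol: the two values count as about the same; both barriers are in electronic energy in the gas phase. Then, set against B3LYP-D3(BJ)/def2-SVP, B3LYP-D3(BJ)/def2-TZVP//B3LYP-D3(BJ)/def2-SVP raises the barrier, counted from the reactant at its lowest located minimum, by 1.3 kcal/mol; both barriers are in electronic energy in the gas phase.

B: And the remaining three?

A: Set against B3LYP-D3(BJ)/def2-SVP, M06-2X/6-311+G(d,p)//B3LYP-D3(BJ)/def2-SVP raises the barrier, counted from the reactant at its lowest located minimum, by 2.3 kcal/mol; both barriers are in electronic energy in the gas phase. Next, set against B3LYP-D3(BJ)/def2-SVP, M06-2X/def2-TZVP//B3LYP-D3(BJ)/def2-SVP raises the barrier, counted from the reactant at its lowest located minimum, by 2.4 kcal/mol; both barriers are in electronic energy in the gas phase. Finally, set against B3LYP-D3(BJ)/def2-SVP, ωB97X-D/def2-TZVP//B3LYP-D3(BJ)/def2-SVP raises the barrier, counted from the reactant at its lowest located minimum, by 2.8 kcal/mol; both barriers are in electronic energy in the gas phase.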